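In `C(C)[N:2](Cc1ccc(-c2nc3ccccc3o2)cc1)Cc1ccccc1.[CH3:4][Br:1]>>CC[N@@+:2](Cc1ccccc1)(Cc1ccc(-c2nc3ccccc3o2)cc1)[CH3:4].[Br-:1]`, N2 of the substrate carries an ethyl group, a benzyl group and a second benzyl group whose ring bears a benzoxazole at the para position, while C4 of the bromomethane carries three hydrogens and Br1. Between the two sides, N2-C4 forms and C4-Br1 breaks. In the product N2 bears four carbon groups and a formal positive charge, and Br1 stands alone as bromide. The change drawn is a displacement of halide from an alkyl halide by a tertiary amine. How high is the saddle point between these two sides? Does that height have one value, or does it depend on the kind of energy quoted and on the structure from which it is counted? In what comes next, the zero is the separate molecules, with gas-phase electronic energy, except where stated. The source of the geometries and energies is OrbMol v2 (a neural network potential). For the bare electronic energy, the step has a barrier of 23.4 kcal/mol above the separate molecules, in electronic energy. The treatment of low modes after Grimme gives each vibration an entropy between that of a harmonic oscillator and that of a free rotor, closer to the rotor the softer the vibration, while zero-point energy and enthalpy stay harmonic. With that treatment, the same saddle point has a barrier of 37.8 kcal/mol above the separated molecules, in free energy (Grimme's treatment of low modes, 298 K, 1 atm). Put as a shift, on the scale of free energy, the barrier from the separate molecules stands 14.4 kcal/mol higher than in electronic energy. From where is the barrier counted: from the separate molecules, or from the pair that the two partners form? For the second choice, the saddle point has a barrier of 29.2 kcal/mol above the two partners' complex, in electronic energy. Set side by side, from the complex of the two partners the electronic barrier is 5.8 kcal/mol higher than from the separate molecules. The free-energy counterpart is a barrier of 31.7 kcal/mol above the complex of the two partners, in free energy. One starting conformer lies behind the barrier. The potential approximates ωB97M-V/def2-TZVPD.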